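At the reactant end of the path, before any bond has started to change, the two partners stand apart, each with its bonds as drawn. The step as drawn is `C/[C:2](C1OCCO1)=[S+:1]\[O-:3].C[C:9]#[C:5]Br>>C[C@:2]1(C2OCCO2)[S:1][O:3][C:5](Br)=[C:9]1C`. The step drawn here, read from left to right, is a 1,3-dipolar cycloaddition of a sulfine (a thiocarbonyl oxide) to an alkyne.

What is the sulfine made of? The sulfine is `C/[C:2](=[S+:1]\[O-:3])C1OCCO1`. Its reacting unit is the chain of three atoms C2, S1 and O3. C2 is doubly bonded to S1. S1 carries a formal positive charge and is singly bonded to O3, which carries a formal negative charge.

What stands on that chain? C2 bears two groups: a methyl group and a dioxolane ring. That ring has five atoms, three carbons and two oxygens, and it is joined to C2 through the carbon that lies between its two oxygens. The two ring oxygens therefore stand one atom away from C2. S1 and O3 bear no further group.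

What does the alkyne bring? The alkyne is `C[C:9]#[C:5]Br`. C9 and C5 are joined by a triple bond. C9 bears a methyl group and C5 bears a bromine atom, so neither alkyne carbon carries a hydrogen.

Which bonds change? The two ends of the chain, C2 and O3, take up the alkyne. C2-C9 forms and O3-C5 forms, so two new bonds join the partners, and no bond breaks. C2-S1 drops to a single bond. C9-C5 drops to a double bond. S1-O3 is drawn as a single bond on both sides of the reaction.

What comes out at the other end? The product is `C[C:9]1=[C:5](Br)[O:3][S:1][C@:2]1(C)C1OCCO1`. Its new ring runs from C2 through S1, O3, C5 and C9 back to C2, and the formal charges are gone. C2 now bears four different neighbours: the methyl group, the dioxolane ring, S1 and C9. It is drawn as a stereocentre. C5 keeps the bromine atom and is bonded to O3. C9 keeps its methyl group and is bonded to C2.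

What shape do the reacting atoms take on the way? At the saddle point, C2, S1, O3, C5 and C9 form a ring of five atoms.

A bond's progress is the share made of its change in Wiberg bond order from end to end of the path; the energies, electronic, in the gas phase, at B3LYP-D3(BJ)/def2-SVP, count from the complex of the two partners. 24.2 kcal/mol up to the saddle point, -57.1 kcal/mol from end to end of the path. The saddle point in numbers: C2-C9 2.26 Å (bond order 0.32) and O3-C5 2.17 Å (bond order 0.28). On the mean the two forming bonds have come 29% of their way at the saddle point; the 405 steps of its class computed alike show a median of 30%, eight of ten between 28% and 31%: this step lies at the lower edge of that span, within a point of its end. These steps split at their median reaction energy, -57.5 kcal/mol: the more downhill half has its saddle points at a median of 29%, the other half at 30%: within a point of each other: in this class the two halves do not part; this step is of the less downhill half. Beside two other classes computed alike, from the most downhill on, each with its median reaction energy and the median of how far the bonds have come at its saddle points: this step's class, 405 steps: -57.5 kcal/mol, 30%; a 1,3-dipolar cycloaddition of a diazo compound to an alkene, 657 steps: -23.3 kcal/mol, 34%; a [1,5]-sigmatropic hydrogen shift, 508 steps: -3.4 kcal/mol, 49%. A next step of this step's class has 2 points to allow for around the class's median: eight of ten or more of its steps keep within that. Oxidised sulfur needs a larger basis than def2-SVP. With the geometries unchanged, a better level, ωB97M-V/def2-TZVP, gives this step a barrier of 31.9 kcal/mol and a reaction energy of -49.5 kcal/mol. At ωB97M-V/def2-TZVP the median reaction energy for this step's class would be about -50 kcal/mol in place of -57.5 kcal/mol. At ωB97M-V/def2-TZVP the median reaction energy for the 1,3-dipolar cycloaddition of a diazo compound to an alkene would be about -31 kcal/mol in place of -23.3 kcal/mol.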